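Which bonds have to be made and broken in `[CH2:2]=[S+:9][O-:6].COC(=O)[C:5]#[C:1]C(F)(F)F>>COC(=O)[C:5]1=[C:1](C(F)(F)F)[CH2:2][S:9][O:6]1`? Read the labels: C2-C1 and O6-C5 are the new bonds, and you find both on the product side alone.

The step drawn here, read from left to right, is a 1,3-dipolar cycloaddition of a sulfine (a thiocarbonyl oxide) to an alkyne.

What do you have on the left? The sulfine `[CH2:2]=[S+:9][O-:6]` is a chain of three atoms: the methylene carbon C2, then S9, then O6, with a formal plus charge on S9 and a formal minus charge on O6. The other molecule is the alkyne `COC(=O)[C:5]#[C:1]C(F)(F)F`, whose triple bond joins C5 and C1. C5 carries the methyl ester group, and C1 carries the trifluoromethyl group. On the right you have one molecule, `COC(=O)[C:5]1=[C:1](C(F)(F)F)[CH2:2][S:9][O:6]1`, with a five-membered ring of C5, C1, C2, S9 and O6.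

Which end of the sulfine goes to which alkyne carbon? The methylene carbon C2 bonds to C1, the carbon with the trifluoromethyl group, and O6 bonds to C5, the carbon with the ester group. And what is gone? No pair of atoms comes apart as drawn. C2-S9 drops to a single bond, and C1-C5 is a double bond on the product side where it was a triple bond on the left. The formal charges on S9 and O6 are gone too.

The class is one in which two molecules become one; the level is B3LYP-D3(BJ)/def2-SVP in the gas phase, for geometries and harmonic frequencies too; the two reaction energies told here are taken between the separate, relaxed molecules of the two sides, as the product side's energy less the reactant side's. A correction of +4.2 kcal/mol leads from this step's reaction energy of -70.6 kcal/mol in electronic energy to -66.4 kcal/mol with zero-point energy. The correction is a change in zero-point energy, the energy that every vibration keeps even at absolute zero: one molecule made from two has more vibrations than the two had together. Over 22,029 computed steps of every class in which two molecules become one (up to 28 non-hydrogen atoms), the corrections centre on a median of +4.5 kcal/mol, with four in five between +3.4 kcal/mol and +5.6 kcal/mol; without a class to go by, the estimate is the electronic reaction energy plus 4.5 kcal/mol, give or take 1.1 kcal/mol. That count is mostly of cycloadditions, though, and a whole class of any kind can lie outside its margin. Counting this class alone, 679 steps give a median correction of +4.3 kcal/mol, four in five between +3.8 kcal/mol and +4.8 kcal/mol; this step lies inside that range. For a further step of the class: add 4.3 kcal/mol to its electronic reaction energy to obtain the one with zero-point energy; margin 0.5 kcal/mol, as far as that range reaches from the median; neither margin says how accurate a reaction energy is at this level: each measures the spread of the correction. On this step the coarser rule gives -66.1 kcal/mol against -66.4 kcal/mol computed: 0.3 kcal/mol apart, inside the coarser rule's margin of 1.1 kcal/mol. By the class's median, -70.6 kcal/mol plus 4.3 kcal/mol, the estimate for this step is -66.3 kcal/mol: a gap of 0.1 kcal/mol to the computed -66.4 kcal/mol, inside the class's margin of 0.5 kcal/mol; on this step the class's rule is the closer of the two. The def2-SVP basis is too small for the bonds of oxidised sulfur. With the geometries unchanged, a better level, ωB97M-V/def2-TZVP, gives this step an electronic reaction energy of -57.7 kcal/mol.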